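The bonds to be made and broken are read off the labelled step: `N#C[C:7]1=[CH:8][C@H:6]2[CH2:2][CH2:9][C@@H:3]1[C:11]([N+](=O)[O-])=[C:5]2C(F)(F)F>>N#C[c:7]1[cH:3][c:11]([N+](=O)[O-])[c:5](C(F)(F)F)[cH:6][cH:8]1.[CH2:9]=[CH2:2]`. As drawn, from left to right, this step is a retro-Diels-Alder loss of an alkene from a bicyclooctadiene to an arene. Two bonds break, C6-C2 and C3-C9, and no bond forms between atoms that are unbonded on the reactant side. The reactant is a single molecule with three bridges between the bridgehead carbons C3 and C6: the saturated bridge of C2 and C9, the alkene bridge of C7 and C8, and the alkene bridge of C5 and C11. C2 and C9 are methylene carbons, and each bridgehead carries one hydrogen and is a stereocentre as drawn. C7 carries the cyano group, C11 the nitro group and C5 the trifluoromethyl group. The two methylene carbons depart as one molecule, ethene, in which C9-C2 rises to a double bond. The six remaining carbons, C3, C7, C8, C6, C5 and C11, make up the other product, a benzonitrile with nitro and trifluoromethyl groups on the adjacent ring carbons C11 and C5. C6-C8, C6-C5, C7-C3 and C3-C11, each drawn single in the reactant, gain double-bond character as ring bonds of this arene. C8-C7 and C11-C5, drawn double in the reactant, are ring bonds of the same arene on the product side. Neither C3 nor C6 is a stereocentre in the product. Geometries, harmonic frequencies and energies are all computed at B3LYP-D3(BJ)/def2-SVP in the gas phase; each reaction energy is the difference between the separate, relaxed molecules of the two sides: what the product side has, less what the reactant side has; in this class one molecule becomes two. This step has an electronic reaction energy of 5.5 kcal/mol; with zero-point energy it stands at 0.6 kcal/mol: a correction of -4.9 kcal/mol. Splitting one molecule into two turns some vibrations into free motion; each vibration holds zero-point energy even at absolute zero, and the product side carries less of that energy. Leaving the class aside and counting all 8,144 computed steps in which one molecule becomes two, none larger than 24 non-hydrogen atoms, -3.8 kcal/mol is the median correction, and from -5.0 kcal/mol to -2.4 kcal/mol lie four in five; so a step of no known class is estimated by its electronic reaction energy less 3.8 kcal/mol, with 1.4 kcal/mol as the margin. Narrowed to this class (149 counted steps) the median correction is -4.4 kcal/mol and four in five fall between -4.9 kcal/mol and -3.6 kcal/mol; this step lies at the lower end of that range. To estimate the reaction energy with zero-point energy of a further step of this class, take 4.4 kcal/mol off its electronic reaction energy and allow 0.8 kcal/mol, as far as that range reaches from the median; the margins told here describe the correction's spread, not the reaction energy's accuracy. Here the rule by the count of molecules yields 1.7 kcal/mol and the calculation 0.6 kcal/mol: a gap of 1.1 kcal/mol, inside that rule's margin of 1.4 kcal/mol. With the class's median instead, 5.5 kcal/mol less 4.4 kcal/mol makes 1.1 kcal/mol, 0.5 kcal/mol away from the computed 0.6 kcal/mol, inside the class's margin of 0.8 kcal/mol; the nearer estimate is the class's.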